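Start with the drawing, and read it with me: `C[N+:2](=[CH2:7])[N-:3]C(=O)C(F)(F)F.CC(=O)[C:1](C)=[CH2:9]>>CC(=O)[C@@:1]1(C)[N:3](C(=O)C(F)(F)F)[N:2](C)[CH2:7][CH2:9]1`. On the left you see N2, which carries a methyl group and a positive formal charge and is double-bonded to the methylene end C7. Right next to N2 stands N3, with a negative formal charge and a trifluoroacetyl group. In the other partner, C1 carries a methyl group and an acetyl group, and its double bond runs to the methylene end C9. The step drawn here, read from left to right, is a 1,3-dipolar cycloaddition of an azomethine imine to an alkene.

Now read across the arrow. C7-C9 forms and N3-C1 forms, so two bonds form. C7-N2 drops to a single bond, and C9-C1 drops to a single bond. The product as drawn has a five-membered ring. You find the trifluoroacetyl group still on N3, and the methyl and acetyl groups still on C1. Two matters are open for you now, and we take each one where the path reaches it.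

Before we walk the path, you need the conventions. Barriers are counted from the complex of the two partners; unless something else is named they are given in electronic energy, in the gas phase, at B3LYP-D3(BJ)/def2-SVP. Also, by bond order is meant the Wiberg bond order in the IAO basis.

Keep your eye on C7-C9 and N3-C1 as we walk from the reactant end. 2% into the stretch of the path in which the bonds change, the electronic energy at B3LYP-D3(BJ)/def2-SVP in the gas phase stands at 2.0 kcal/mol above the complex of the two partners; C7-C9 is 2.74 Å long (bond order 0.08), N3-C1 is 2.61 Å long (0.05).

Where does the transition state lie? The transition state lies at 33% of the stretch of the path in which the bonds change. It has the exo shape, with the acetyl group as the reference group, and it is s-cis at the carbonyl group on C1. How high is it? The calculation gives a barrier in electronic energy above the complex of the two partners at B3LYP-D3(BJ)/def2-SVP in the gas phase that comes to 5.1 kcal/mol. Beside that stands a barrier in electronic energy above the complex of the two partners at ωB97M-V/def2-TZVP//B3LYP-D3(BJ)/def2-SVP in the gas phase that comes to 9.2 kcal/mol.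

How far have the two forming bonds come there? The two forming bonds have made 26% of their change in bond order at the transition state, on average: by that measure (under 40% early, over 60% late) it is early; where it lies on the way, in per cent of the stretch, is another measure.

Do C7-C9 and N3-C1 change together, or one after the other? Along the path C7-C9 changes before N3-C1. In numbers, C7-C9 reaches half of its change at 42% of the stretch of the path in which the bonds change, and N3-C1 reaches half of its change at 65% of that stretch. The path has a single stage.

Go past the transition state and look again at C7 and C9, and at N3 and C1. 49% into the stretch of the path in which the bonds change, the electronic energy at B3LYP-D3(BJ)/def2-SVP in the gas phase stands at 1.7 kcal/mol above the complex of the two partners; C7-C9 is 1.92 Å long (bond order 0.64), N3-C1 is 2.29 Å long (0.32).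

At 49% of that stretch the path is not yet at its end: the energy there lies 44.8 kcal/mol above the minimum at the product end of the path. The step has a reaction energy in electronic energy between the minima at the two ends of the path at B3LYP-D3(BJ)/def2-SVP in the gas phase that comes to -43.1 kcal/mol.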